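What changes, atom by atom, between the two sides of `C[C@@H:5]1[CH:3]=[C:9](C(=O)C(F)(F)F)[CH2:7][N:6]=[N:8]1>>C/[CH:5]=[CH:3]\[C:9](C(=O)C(F)(F)F)=[CH2:7].[N:6]#[N:8]`?

As drawn, C5 carries a methyl group and one hydrogen and is the stereocentre of the reactant, C7 is a methylene carbon with two hydrogens, C3 bears one hydrogen, and C9 carries a trifluoroacetyl group. The step drawn here, read from left to right, is a retro-Diels-Alder loss of dinitrogen from a 3,6-dihydropyridazine to a diene.

The reactant `C[C@@H:5]1[CH:3]=[C:9](C(=O)C(F)(F)F)[CH2:7][N:6]=[N:8]1` is a six-membered ring of four carbons and two adjacent nitrogens. Within it, N8 is bonded to C5 and N6 to C7, N6-N8 is a double bond, and C3-C9 is the carbon-carbon double bond. The product side holds two molecules: the open-chain diene `[CH2:7]=[C:9](/[CH:3]=[CH:5]\C)C(=O)C(F)(F)F` and dinitrogen `[N:6]#[N:8]`. Two bonds break, C5-N8 and C7-N6. The nitrogen pair N6-N8 is joined by a triple bond in dinitrogen. C5-C3 rises to a double bond, C9-C7 rises to a double bond, and C3-C9 drops to a single bond. The four-carbon backbone of the diene runs through C5, C3, C9 and C7, with the methyl group at the C5 end and a methylene end at C7. The methyl group stands cis to C9 across the C5-C3 double bond, and C5 is no longer a stereocentre.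

The energies are electronic, in the gas phase; both levels are run on one set of geometries, from B3LYP-D3(BJ)/def2-SVP; a reaction energy is the difference between the separate, relaxed molecules of the two sides. For this step the calculation gives a reaction energy of -26.9 kcal/mol at B3LYP-D3(BJ)/def2-SVP and of -33.0 kcal/mol at B3LYP-D3(BJ)/def2-TZVP, a shift of -6.1 kcal/mol. Among the 345 steps counted for this class, the shift has a median of -6.1 kcal/mol, eight of ten from -6.6 kcal/mol to -5.5 kcal/mol; this step is among those counted and lies inside that span. For a further step in this class, the reaction energy at B3LYP-D3(BJ)/def2-TZVP is estimated as the one at B3LYP-D3(BJ)/def2-SVP less 6.1 kcal/mol, usually to within 0.6 kcal/mol (how far the span above reaches from its median); such a margin covers the move from one level to the other and says nothing of the error left at the second. Worked on this step, -26.9 kcal/mol less 6.1 kcal/mol makes -33.0 kcal/mol: the value at B3LYP-D3(BJ)/def2-TZVP, to the tenth.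

How often such an estimate holds was counted on some computed cases of the class; for further cases it may hold less often.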